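Three groups mark the open-chain cation in the reaction `CO/[C:9]([C:3](=[OH+])[CH:1]=[CH2:6])=[CH:2]\C(C)(C)C>>CO[C:9]1=[C:3](O)[CH+:1][CH2:6][C@@H:2]1C(C)(C)C`: a methoxy group on C9, a tert-butyl group on C2 and, on C3, a protonated carbonyl oxygen that carries the positive charge as drawn. As drawn, from left to right, this step is a Nazarov cyclisation. The reactant is a protonated ketone with an alkene unit on each side of the carbonyl carbon C3. On one side stands C9, which bears the methoxy oxygen, carries no hydrogen and is doubly bonded to C2; C2 carries one hydrogen and the tert-butyl group. On the other side stands C1, a carbon with one hydrogen, doubly bonded to C6, and C6 is an unsubstituted methylene end. The chain of reacting carbons, in drawn order, runs C2, C9, C3, C1, C6, and C2 and C6 are its two ends: one end bears the tert-butyl group, the other end bears hydrogens alone. The step joins these two ends. C6-C2 forms, and it is the one new bond; no bond breaks. C6-C1 drops to a single bond. C9-C2 drops to a single bond as well, and C9-C3 rises to a double bond. The product is a five-membered carbocycle. Its ring runs through C9, C3, C1, C6 and C2 and back to C9. C6 is now a ring methylene between C1 and C2. C2 has become a stereocentre, with hydrogen, the tert-butyl group, C6 and C9 as its four substituents. C9 keeps the methoxy group, and C3 keeps its oxygen, drawn now as an uncharged hydroxy group. The formal positive charge is drawn on C1, which keeps its one hydrogen and stands between C3 and C6. The new bond thus has the tert-butyl group on C2 at one end and two hydrogens on C6 at the other, and the methoxy group stands on the ring carbon next to C2. How much of the new bond C6-C2 stands at the saddle point of the path that links these two structures? A bond's progress is the share made of its change in Wiberg bond order from end to end of the path; the energies, electronic, in the gas phase, at B3LYP-D3(BJ)/def2-SVP, count from the minimum at the reactant end of the path. 7.1 kcal/mol up to the saddle point, -25.9 kcal/mol from end to end of the path. The saddle point in numbers: C6-C2 2.35 Å (bond order 0.31). 28%: so far the forming bond has come at the saddle point; over 134 steps of the class, computed alike, the median is 40%, and the middle eight tenths run from 33% to 50%: this step lies under the lower end of that span. Of these steps the half with a reaction energy of -5.8 kcal/mol or under has its saddle points at a median of 36%, the other half at 46%: in this class the bonds have come less far at the saddle points of the steps with the lower reaction energies; this step is of the half with the lower reaction energies. From class to class: of the 154 classes computed alike, the third whose median reaction energies are the most downhill (-108.0 kcal/mol to -35.0 kcal/mol) has its classes' saddle points at a median of 26%, the middle third 39%, the third at the uphill end (-10.0 kcal/mol to +38.3 kcal/mol) 51%; this step's class, at -5.8 kcal/mol, is of the last third; for related steps textbooks know this direction, the more downhill the earlier the saddle point, as the Hammond postulate. Within 10 points of the median of this step's class: there lie eight of ten or more of its steps, and so much a next step of the class has to allow for; less far the lower that next step's reaction energy.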